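One reaction, as drawn: `CC1=CC[C@H]([C@@H](C)CC[N@H+:9](C(C)C)[C@@:1](Oc2ccccc2)(OC(C)(C)C)[O-:11])CC1.c1[nH:3][c:8](ccc1)=[O:7]>>[OH:11][C@@:1](Oc1ccccc1)([N:9](CC[C@H](C)[C@@H]1CCC(=CC1)C)C(C)C)OC(C)(C)C.c1[c:8]([OH:7])[n:3]ccc1`.

The forecaster thought of the pyridone as a shuttle that would bridge two charged sites of the substrate. It pictured an ammonium N9-H9 next to an alkoxide O11 on the same carbon. It pictured the lactam N3-H3 handing its proton to that alkoxide and the carbonyl O7 accepting a proton from the ammonium.

Which proton should be further on at the transition state? The forecaster reasoned that the alkoxide would pull hard on H3 in the reactants. The forecaster argued that the phenoxy and tert-butoxy groups on C1 would reduce its basicity somewhat. The forecaster expected the alkoxide to remain by far the strongest base present. O11 should take H3 first and leave a pyridonate-like ring. The oxygen of that ring was thought to become basic enough to strip H9 from the ammonium. At the saddle point H3 should sit mostly on O11 in a bond only slightly longer than a normal hydroxyl bond. H9 should be in flight, and it should be roughly shared or lean toward nitrogen.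

What should the free energy do to the barrier? The forecaster reasoned that both protons would move within one preorganised assembly. The forecaster assumed that the free-energy correction would therefore change the electronic barrier only slightly. The forecaster concluded with a single figure for the barrier.

Now the calculation. What happens here is a proton relay through 2-pyridone which converts a zwitterionic tetrahedral adduct into the neutral one.

What do the drawn structures fix? In the reactants N9 bears H9 and a positive charge, and O11 on C1 bears a negative charge. N3 of the pyridone bears H3. In the products O11 bears the former H3 and O7 bears the former H9. Two bonds to hydrogen form, O11-H3 and H9-O7, and two break, N9-H9 and N3-H3.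

What are the lengths on either side of the saddle point? The reactants have N3-H3 of length 1.05 Å at the path's reactant end and N9-H9 at 1.04 Å in the path's first minimum. The products have O11-H3 measuring 1.00 Å at the product end and H9-O7 at 1.00 Å at the product end.

Where does H3 stand at the saddle point? On the nitrogen side the optimised structure has an N3-H3 separation of 1.56 Å in the transition structure. On the oxygen side stands O11-H3 at 1.04 Å in the transition structure, and the forecast of 1.10 Å for O11-H3 was 0.06 Å too long.

And H9? The same structure has an N9-H9 length of 1.22 Å in the transition state. Toward the pyridone oxygen comes H9-O7 at 1.29 Å at the transition state, and the forecast of 1.35 Å for H9-O7 came out 0.06 Å too long.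

The bonds themselves come next. The Wiberg bond orders are those of GFN2-xTB. The two forming bonds show an O11-H3 bond order of 0.68 in the transition structure and an H9-O7 bond order of 0.37. The two breaking bonds show an N9-H9 bond order of 0.50 and an N3-H3 bond order of 0.17. Two carbon-oxygen bonds complete the picture with a C1-O11 bond order of 1.06 and an O7-C8 bond order of 1.29.

How high is the step? Gas-phase free energy (Grimme's treatment of low modes, 1 atm and 298 K) is meant, measured from the path's first minimum, save where noted; in that minimum the molecules form a single complex. The neural network potential OrbMol v2 yielded both energies and geometries. For the overall balance the computation shows a reaction energy of 3.4 kcal/mol, between the minima at either end, where the products lie together as one complex. This step has a barrier of 4.5 kcal/mol, and the blind forecast of 3.0 kcal/mol for the barrier was 1.5 kcal/mol too low. The barrier rests on one initial conformer. The potential was built to copy ωB97M-V with def2-TZVPD. The energy of the saddle point was lowered by three tenths of a kcal/mol, a correction fitted to DFT on steps of this kind.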